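`C[C:7]1=[CH:10][CH2:2][S:9](=O)(=O)[CH2:3][CH:8]=[C:5]1c1cc(F)cc(F)c1`

What sits at the reacting atoms? S9 carries two oxygen atoms and stands between two methylene carbons, C2 and C3. C2 is bonded to C10 and C3 to C8, and each of these two neighbours bears one hydrogen. C10 is double-bonded to C7, which bears a methyl group. C8 is double-bonded to C5, which bears a phenyl group with a fluorine atom at each meta position. C7 and C5 are bonded to each other, and the ring of the reactant counts seven atoms. No atom carries a formal charge.

What does the step look like as drawn? The whole reaction is `C[C:7]1=[CH:10][CH2:2][S:9](=O)(=O)[CH2:3][CH:8]=[C:5]1c1cc(F)cc(F)c1>>C/[C:7]([CH:10]=[CH2:2])=[C:5](\c1cc(F)cc(F)c1)[CH:8]=[CH2:3].O=[S:9]=O`.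

As drawn, from left to right, this step is a cheletropic loss of sulfur dioxide from a 2,7-dihydrothiepine 1,1-dioxide to a hexa-1,3,5-triene whose middle double bond is cis along the chain.

In the triene that forms, the chain runs cis through the middle double bond, so the two other groups on that bond, one of them a methyl group, stand cis to each other; whether the bond is labelled E or Z depends only on the priority ranks of its groups.

Which bonds to sulfur change? C2-S9 breaks, and C3-S9 breaks. S9 then stands free of carbon, bonded to its two oxygen atoms alone, as the small molecule `O=S=O`.

What becomes of the six carbons that stay behind? C2-C10 rises to a double bond. C8-C3 rises to a double bond. C7-C5 rises to a double bond, while C10-C7 and C5-C8 each drop to a single bond. The ring is gone: the new open chain `[CH2:2]=[CH:10]/[C:7](C)=[C:5](\[CH:8]=[CH2:3])c1cc(F)cc(F)c1` runs C2, C10, C7, C5, C8, C3, with a methylene end at C2 and another at C3, and its middle double bond joins the methyl-bearing C7 to the aryl-bearing C5.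

Both barriers are electronic energies in the gas phase, counted from the reactant at its lowest located minimum, on geometries from B3LYP-D3(BJ)/def2-SVP.

This step's barrier reads 21.6 kcal/mol at B3LYP/def2-SVP and 23.2 kcal/mol at B3LYP-D3(BJ)/def2-SVP, a move by +1.6 kcal/mol.

The class's own record, 137 steps computed alike: a median move of +1.6 kcal/mol, eight of ten from +0.9 kcal/mol to +1.8 kcal/mol: this step lies inside that span.

The barrier at B3LYP-D3(BJ)/def2-SVP of a next step computed alike is estimated by its barrier at B3LYP/def2-SVP with the class's median added, give or take 0.7 kcal/mol: in eight of ten cases or more a counted step stayed within the allowance.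

By themselves this step's two barriers differ by 1.6 kcal/mol; the class's median added gives a sum of 23.2 kcal/mol, 0.0 kcal/mol away: within the allowance.

This step is one of the 137 steps counted. B3LYP-D3(BJ)/def2-SVP puts this step's barrier too low: on the same geometries ωB97M-V/def2-TZVP gives 40.2 kcal/mol.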